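`COc1ccc([C:6]#[CH:2])cc1.C[S:3][OH:9]`

The bonds to make are C6-H9 and C2-S3, and the bond to break is O9-H9, in this reaction: `COc1ccc([C:6]#[CH:2])cc1.C[S:3][OH:9]>>COc1ccc(/[CH:6]=[CH:2]/[S@:3](C)=[O:9])cc1`. As drawn, from left to right, this step is a syn addition of a sulfenic acid to an alkyne over five centres, giving the vinyl sulfoxide. The alkyne is a terminal one: C2 carries its own hydrogen, and C6 is attached to a benzene ring that has a methoxy group at the position opposite. The partner is a sulfur compound in which S3 bears a methyl group and O9, and O9 bears H9. H9 passes from O9 to C6, the alkyne carbon attached to the ring. S3 bonds to C2, the terminal carbon of the alkyne. C6-C2 drops from a triple bond to a double bond, drawn with the ring and S3 on opposite sides. S3 now bears the methyl group, C2 and a double bond to O9, and it is drawn as a stereocentre. Gas phase, electronic energies, barriers from the separated molecules; the geometries come from B3LYP-D3(BJ)/def2-SVP. At B3LYP-D3(BJ)/def2-SVP this step's barrier is 9.5 kcal/mol, at B3LYP-D3(BJ)/def2-TZVP 11.2 kcal/mol: a move by +1.7 kcal/mol. The moves of 338 steps computed alike in its class have the median +1.7 kcal/mol; eight of ten moves range from +1.2 kcal/mol to +2.8 kcal/mol: this step lies inside that span. What carries over to a next step computed alike is the barrier at B3LYP-D3(BJ)/def2-SVP plus the class's median, with an allowance of 1.1 kcal/mol, as an estimate of the barrier at B3LYP-D3(BJ)/def2-TZVP: no fewer than eight of ten counted steps lay within the allowance. The bare distance between this step's two barriers is 1.7 kcal/mol; once the median is added the distance is 0.0 kcal/mol (the sum: 11.2 kcal/mol): within the allowance. This step is one of the 338 steps counted.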